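Look at the groups in `c1ccc([C:8]2=[CH:5]CC[CH:6]=[CH:9]2)cc1.N#C[C:2]#[CH:4]>>N#C[C:2]1=[CH:4][C@@H:6]2CC[C@H:5]1[C:8](c1ccccc1)=[CH:9]2`: a phenyl group sits on C8, an inner carbon of the diene in the six-membered ring, next to the diene end C5. A cyano group sits on C2 of the alkyne, and C4 carries a hydrogen. Two new bonds close at the ends of the diene: C6-C4 forms and C5-C2 forms. In the same step C9-C8 rises to a double bond, while C6-C9 and C8-C5 drop to a single bond and C2-C4 drops from a triple to a double bond. The reacting atoms form a ring of six atoms at the transition state. As drawn, from left to right, this step is a Diels-Alder reaction with an alkyne as the dienophile.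

How hard should this be? The forecaster reasoned that the cyano group made the alkyne a good electron-poor partner. The forecaster reasoned that the phenyl group raised the filled orbital of the diene a little. The forecaster assumed that the ring kept the diene ready to react. A barrier below that of an unactivated alkyne would then be expected. For the overall energy, the forecaster argued that trading two pi bonds for two sigma bonds should be strongly favourable. It reasoned that the phenyl group would stay conjugated with the new C9-C8 double bond. A strongly downhill step would be expected.

Here the level is ωB97M-V/def2-TZVP//B3LYP-D3(BJ)/def2-SVP in the gas phase, energies are told in electronic energy and a barrier is measured from the separated molecules, save where something else is named. The calculation gives a barrier that comes to 18.0 kcal/mol above the separated molecules, in electronic energy at ωB97M-V/def2-TZVP//B3LYP-D3(BJ)/def2-SVP in the gas phase. The blind forecast of 19.0 kcal/mol for the barrier in electronic energy above the separated molecules at ωB97M-V/def2-TZVP//B3LYP-D3(BJ)/def2-SVP in the gas phase was 1.0 kcal/mol too high, which counts as a hit.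

A synthetic chemist wants to see what this figure becomes as the other energy terms come in. Zero-point energy brings a barrier that comes to 19.1 kcal/mol above the separated molecules, in electronic energy with zero-point energy at ωB97M-V/def2-TZVP//B3LYP-D3(BJ)/def2-SVP in the gas phase. Enthalpy brings a barrier that comes to 18.5 kcal/mol above the separated molecules, in enthalpy at ωB97M-V/def2-TZVP//B3LYP-D3(BJ)/def2-SVP in the gas phase.

The quantity that governs the rate of a step is the enthalpy of activation minus temperature times the entropy of activation. The first free-energy figure is a barrier that comes to 30.4 kcal/mol above the separated molecules, in free energy (harmonic, 1 atm) at ωB97M-V/def2-TZVP//B3LYP-D3(BJ)/def2-SVP in the gas phase. Treating the low modes differently brings a barrier that comes to 30.9 kcal/mol above the separated molecules, in free energy (low modes after Grimme, 1 atm) at ωB97M-V/def2-TZVP//B3LYP-D3(BJ)/def2-SVP in the gas phase. The other standard state brings a barrier that comes to 28.5 kcal/mol above the separated molecules, in free energy (harmonic, 1 M) at ωB97M-V/def2-TZVP//B3LYP-D3(BJ)/def2-SVP in the gas phase. With both choices applied, the step shows a barrier that comes to 29.0 kcal/mol above the separated molecules, in free energy (low modes after Grimme, 1 M) at ωB97M-V/def2-TZVP//B3LYP-D3(BJ)/def2-SVP in the gas phase.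

Now to where the step leads. The path ends on a reaction energy that comes to -53.3 kcal/mol between the minima at the two ends of the path, in electronic energy at ωB97M-V/def2-TZVP//B3LYP-D3(BJ)/def2-SVP in the gas phase. It also shows a reaction energy that comes to -50.7 kcal/mol between the minima at the two ends of the path, in electronic energy at B3LYP-D3(BJ)/def2-SVP in the gas phase. The calculation adds a reaction energy that comes to -57.6 kcal/mol between the separate, relaxed molecules of the two sides, in electronic energy at ωB97M-V/def2-TZVP//B3LYP-D3(BJ)/def2-SVP in the gas phase. The blind forecast of -42.0 kcal/mol for the reaction energy in electronic energy between the separate, relaxed molecules of the two sides at ωB97M-V/def2-TZVP//B3LYP-D3(BJ)/def2-SVP in the gas phase was 15.6 kcal/mol too high.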